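Let us begin with what the board shows. We draw two dienes, `CO[C:5]1=[CH:2][CH:3]=[CH:9]C1` and `C[C:5]1=[CH:2][CH:3]=[CH:9]C1`, and each meets the same aldehyde, `[O:7]=[CH:4]C(F)(F)F`. The one change sits on C5: the methoxy member carries a methoxy group there, the methyl member a methyl group. C5 is a reacting atom itself, one end of the diene, with C9 at the other end and a ring methylene bridging the two. The trifluoromethyl group sits on C4, the carbonyl carbon. Two new bonds form, C5-O7 and C9-C4, and C3-C2 rises to a double bond, while C5-C2, C3-C9 and C4-O7 drop to single bonds.

What should that change do? The forecaster reasoned that the trifluoromethyl group would make the aldehyde strongly electron-poor, and it reasoned that the filled frontier orbital of the diene would govern the reaction. It thought that an oxygen lone pair on C5 would lift that orbital considerably and would place extra density on C9. The forecaster expected that carbon to attack C4. The forecaster thought a methyl group would offer only weak help in that role. The forecaster expected the methoxy member to have the lower barrier, and it guessed a definite gap between the two.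

Energies are given in electronic energy at ωB97M-V/def2-TZVP//B3LYP-D3(BJ)/def2-SVP in the gas phase, unless something else is named, and a barrier is counted from the separated molecules. Each member's transition state is the exo one; the endo paths are not compared here. On the order of the two members, the blind forecast that the methoxy member would have the lower barrier holds: the barrier in electronic energy above the separated molecules at ωB97M-V/def2-TZVP//B3LYP-D3(BJ)/def2-SVP in the gas phase for the methyl member, 8.6 kcal/mol, is higher than that for the methoxy member, 4.9 kcal/mol. The blind forecast of 4.0 kcal/mol for the gap by which the methoxy member would lie below the other, both barriers taken in electronic energy above the separated molecules at ωB97M-V/def2-TZVP//B3LYP-D3(BJ)/def2-SVP in the gas phase, came out 0.3 kcal/mol too large, which counts as a hit. In the calculation, the barrier in electronic energy above the separated molecules at ωB97M-V/def2-TZVP//B3LYP-D3(BJ)/def2-SVP in the gas phase of the methoxy member lies 3.7 kcal/mol below that of the methyl member.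

Now we look at each member's transition state, one forming bond at a time. The group stands on C5. The bond to ask about now is C5-O7. What length does it have? C5-O7 at the transition state of the methoxy member, 2.33 Å, is longer than that bond at the transition state of the methyl member, 2.22 Å. Bond orders are Wiberg bond orders in the IAO basis, at B3LYP-D3(BJ)/def2-SVP. What share of its change in bond order has it made? The share of its change in bond order that C5-O7 has made at the transition state of the methyl member, 27%, is larger than that at the transition state of the methoxy member, 18%.

Then we walk to the other end of the diene and take C9-C4, the bond to the carbon that carries the trifluoromethyl group. C9-C4 at the transition state of the methoxy member, 1.99 Å, is longer than that bond at the transition state of the methyl member, 1.95 Å, and on the same scale the share of its change in bond order that C9-C4 has made at the transition state of the methyl member, 52%, and that at the transition state of the methoxy member, 48%, are about the same.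

Within each member we can set the two new bonds beside each other. At the transition state of the methoxy member, C9-C4 is further along than C5-O7, and C9-C4 is further along than C5-O7 at the transition state of the methyl member. Where do the two members stand on the path? The transition state is early in both members. And where does the step end? The reaction energy in electronic energy between the separate, relaxed molecules of the two sides at ωB97M-V/def2-TZVP//B3LYP-D3(BJ)/def2-SVP in the gas phase for the methyl member, -23.3 kcal/mol, and that for the methoxy member, -23.4 kcal/mol, are about the same.

Does the C5-O7 distance at the transition state go along with the barrier in this pair? In this pair the lower barrier in electronic energy above the separated molecules at ωB97M-V/def2-TZVP//B3LYP-D3(BJ)/def2-SVP in the gas phase goes with the longer C5-O7 distance at the transition state.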